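Let us put on the board what the forecaster had in front of it: `c1(c(Cl)ccc(Nc2n(c3ccc(Oc4nc[n:6]c5c4cnn5C(C)C)cc3n2)C)c1)C(F)(F)F.[CH2:5](C=C)[Br:3]>>C([CH2:5][n+:6]1cnc(c2c1n(nc2)C(C)C)Oc1ccc2c(nc(Nc3cc(C(F)(F)F)c(Cl)cc3)n2C)c1)=C.[Br-:3]`. It saw these structures and was told which bonds change, and it saw no number from the calculation. We can read the same drawing ourselves. On the left stand two neutral molecules, the substrate and the allyl bromide. N6 is a ring nitrogen of the substrate, bonded to two ring carbons, and C5 is the methylene carbon of the allyl bromide, bonded to Br3. On the right N6 carries a positive formal charge, and Br3 is a bromide anion. N6-C5 forms and C5-Br3 breaks.

As drawn, the step is a substitution of halide by a pyridine-type nitrogen.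

The forecaster reasoned that two neutral molecules turning into a cation and an anion should pay for that charge separation, with only the attraction within the pair and the polarisable substrate to ease it. The forecaster judged N6 a poor nucleophile, its ring made electron-poor by the second ring nitrogen, the fused pyrazole and the aryloxy group. On the other side, the forecaster reasoned that the vinyl group should help the transition state and that bromide should be a good leaving group. The forecaster also reasoned that joining two molecules into one would add a free-energy cost on top of the electronic barrier. The forecaster concluded that the weak nucleophile should give a late transition state, with C5-Br3 well stretched and N6-C5 longer than the final bond.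

Now we turn to the calculation.

A neural network potential named OrbMol v2 produced the energies and coordinates. Energies are gas-phase free energy (1 atm, 298 K, low modes after Grimme), measured from the isolated molecules, unless said otherwise.

How high is the climb? The calculation assigns this step a 43.9 kcal/mol barrier. The blind forecast of 36.0 kcal/mol for the barrier proved 7.9 kcal/mol too low. The barrier comes from one starting conformer.

Let us look at the structure at the top of that climb. GFN2-xTB gave charges and Wiberg bond orders. Where does the charge stand? The substrate has given up charge at the transition state, and the allyl bromide has taken up charge at the transition state.

Take C5-Br3, the bond that breaks. In the allyl bromide we have a C5-Br3 length of 1.96 Å at the reactant end of the path. Against it we write a bond order of 0.42 for C5-Br3 at the saddle and a C5-Br3 distance of 2.60 Å at the saddle. The guess of 2.50 Å for C5-Br3 was 0.10 Å too short.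

That leaves N6-C5, the bond that forms. The product has N6-C5 measuring 1.49 Å at the path's end. Beside it we write a bond order of 0.37 for N6-C5 in the transition state and an N6-C5 distance of 1.94 Å at the saddle. The guess of 2.00 Å for N6-C5 came out 0.06 Å too long. The potential aims to copy ωB97M-V with def2-TZVPD.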